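The bonds at stake in this step carry their atom labels in `C[C:6](=[O:2])[C-:4](C)[N+:5]#[C:9]C1CCCC1>>C[c:6]1[o:2][c:9](C2CCCC2)[n:5][c:4]1C`. C9-O2 forms, and as drawn it is the bond that has to be made; no bond has to be broken outright. The reactant is an open chain. C6 bears a methyl group and is doubly bonded to O2; C4 bears a methyl group and a formal negative charge; N5, with a formal positive charge, is triply bonded to C9, which carries the cyclopentyl group. O2 and C9 are the two ends of the chain O2, C6, C4, N5, C9, and the new bond ties them into a five-membered ring. Both formal charges are gone in the product. C6-O2 drops to a single bond, and C4-C6 gains double-bond character. C9-N5, drawn triple in the reactant, stands as a ring bond of the product. As drawn, from left to right, this step is a ring closure of a C-acyl nitrile ylide to an oxazole.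

The saddle point and the minima on both sides were optimised at B3LYP-D3(BJ)/def2-SVP, and each other level here is a single point on those structures. This discussion concerns this one saddle point and these levels, and it passes no judgement among them. What does moving to another level do to the barrier, and what value does each level give? The level is B3LYP-D3(BJ)/def2-SVP in the gas phase, the energies are given in electronic energy and a barrier is counted from the reactant at its lowest located minimum, unless something else is named. Take the shifts one level at a time. From B3LYP-D3(BJ)/def2-SVP to B3LYP/6-31G(d)//B3LYP-D3(BJ)/def2-SVP the barrier, counted from the reactant at its lowest located minimum, moves by 0.6 kcal/mol: the two values count as about the same; both barriers are in electronic energy in the gas phase. For the remaining single-point level, from B3LYP-D3(BJ)/def2-SVP to ωB97M-V/def2-TZVP//B3LYP-D3(BJ)/def2-SVP the barrier, counted from the reactant at its lowest located minimum, falls by 1.2 kcal/mol; both barriers are in electronic energy in the gas phase. As for the height of the saddle point itself, one set of structures, the saddle point and the minima on both sides as optimised at B3LYP-D3(BJ)/def2-SVP, gives a barrier in electronic energy above the reactant at its lowest located minimum in the gas phase of 2.8 kcal/mol at B3LYP-D3(BJ)/def2-SVP, 2.2 kcal/mol at B3LYP/6-31G(d) and 1.6 kcal/mol at ωB97M-V/def2-TZVP.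

The closure of the ring also has an energy of reaction, taken between the two end structures. The level of the geometry gives a -41.2 kcal/mol reaction energy between the reactant and the product, each at its lowest located minimum, in electronic energy at B3LYP-D3(BJ)/def2-SVP in the gas phase. The one single point stands at a -44.0 kcal/mol reaction energy between the reactant and the product, each at its lowest located minimum, in electronic energy at B3LYP/6-31G(d)//B3LYP-D3(BJ)/def2-SVP in the gas phase. The other stands at a -50.1 kcal/mol reaction energy between the reactant and the product, each at its lowest located minimum, in electronic energy at ωB97M-V/def2-TZVP//B3LYP-D3(BJ)/def2-SVP in the gas phase.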